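Start with what is drawn. The alkene is `C/[CH:7]=[CH:8]/OC(F)(F)F`, and its partner is `[CH:3]#[N+:9][CH2-:5]`. What sits on the two alkene carbons? C7 carries a methyl group. C8 carries the trifluoromethoxy group, with its oxygen bonded straight to C8. Now make the one change: replace that group by cyanomethyl and you have `C/[CH:7]=[CH:8]/CC#N`, where a methylene stands between C8 and the cyano group. The partner stays as it was. You can see that the varied group sits directly on an atom that gets a new bond. Here is the reaction as drawn for the trifluoromethoxy member: `[CH:3]#[N+:9][CH2-:5].C/[CH:7]=[CH:8]/OC(F)(F)F>>C[C@@H:7]1[CH:3]=[N:9][CH2:5][C@H:8]1OC(F)(F)F`. Two bonds form, C3-C7 and C5-C8. The product holds a ring of five atoms.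

What would you expect before any calculation? The forecaster reasoned that the barrier would depend mainly on how low the empty orbital of the alkene would lie and on how much the alkene would have to distort. It reasoned that the cyano group behind its methylene spacer would act only through an inductive pull. The forecaster thought that the oxygen lone pair would donate into the double bond and raise that empty orbital. It expected that this conjugation would have to be partly broken at C8 for a cost in distortion. It expected the pull of the trifluoromethyl group to offset only part of this. The forecaster concluded that the cyanomethyl member would have the lower barrier, and it guessed a figure for the gap.

The setting, unless another is named: electronic energy, ωB97M-V/def2-TZVP//B3LYP-D3(BJ)/def2-SVP, the gas phase, with a barrier measured from the separated molecules. On the ordering of the two members, the blind forecast that the cyanomethyl member would have the lower barrier holds: the barrier in electronic energy above the separated molecules at ωB97M-V/def2-TZVP//B3LYP-D3(BJ)/def2-SVP in the gas phase for the trifluoromethoxy member, 10.4 kcal/mol, is higher than that for the cyanomethyl member, 9.2 kcal/mol. The blind forecast of 2.0 kcal/mol for the gap by which the cyanomethyl member would lie below the other, both barriers taken in electronic energy above the separated molecules at ωB97M-V/def2-TZVP//B3LYP-D3(BJ)/def2-SVP in the gas phase, came out 0.8 kcal/mol too large, which counts as a hit. Put as one difference, the barrier in electronic energy above the separated molecules at ωB97M-V/def2-TZVP//B3LYP-D3(BJ)/def2-SVP in the gas phase of the trifluoromethoxy member lies 1.2 kcal/mol above that of the cyanomethyl member.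

Now open up each transition state. Bond orders are Wiberg bond orders in the IAO basis, at B3LYP-D3(BJ)/def2-SVP. You changed the group on C8, so where do you look next? Go to C5-C8, the bond that reaches the changed carbon. The optimised structures show C5-C8 measuring 2.45 Å at the transition state of the trifluoromethoxy member and C5-C8 measuring 2.48 Å at the transition state of the cyanomethyl member. And at the methyl end of the alkene? C3-C7 at the transition state of the trifluoromethoxy member, 2.35 Å, is shorter than that bond at the transition state of the cyanomethyl member, 2.39 Å.

How do the two bonds compare inside one member? C3-C7 at the transition state of the trifluoromethoxy member, 2.35 Å, is shorter than C5-C8, 2.45 Å, and C5-C8 at the transition state of the cyanomethyl member, 2.48 Å, is longer than C3-C7, 2.39 Å. How far has each bond come? At the transition state of the trifluoromethoxy member, C3-C7 and C5-C8 are about equally far along, and at the transition state of the cyanomethyl member, C3-C7 and C5-C8 are about equally far along. Set the two members side by side on this point: the two members are about the same in the mean share of their change in bond order that the two forming bonds have made and the synchronicity, all at the transition state. Where on the path does the saddle point lie? The transition state is early in both members.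

Where does the step end? The reaction energy in electronic energy between the separate, relaxed molecules of the two sides at ωB97M-V/def2-TZVP//B3LYP-D3(BJ)/def2-SVP in the gas phase for the cyanomethyl member, -75.6 kcal/mol, is higher than that for the trifluoromethoxy member, -76.9 kcal/mol. And one last comparison: the barrier in electronic energy above the separated molecules at B3LYP-D3(BJ)/def2-SVP in the gas phase for the cyanomethyl member, 6.3 kcal/mol, and that for the trifluoromethoxy member, 6.8 kcal/mol, are about the same.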